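Notes to self on this one. The forecaster could see the structures, the bonds that change, the level and the medium; it could see no number from the calculation. The step as drawn: `c1(ccc(F)cc1F)Nc1ncc(C(=O)c2cc([cH:3][cH:8][c:9]2OC)C#CC(C)(N)C)cc1.[CH3:1]>>n1c(Nc2ccc(F)cc2F)ccc(c1)C(C1C=C([CH:3][C@H:8]([CH3:1])[C:9]=1OC)C#CC(C)(N)C)=O`. In kind, the step is an attack of a small carbon radical on a ring carbon of a six-membered aromatic ring. C1 is the carbon of the methyl radical. C8 is a ring carbon bearing a hydrogen and bonded to C3 and C9, and C9 carries the methoxy group. C8-C1 is the one new bond. C8-C3 and C9-C8 are ring bonds in the reactant and drop to single bonds in the product.

The forecaster reasoned that attack at C8 would give a cyclohexadienyl radical. It reasoned that spin would collect on C3, on C9 and on the ring carbon para to C8. The forecaster thought the methoxy group on C9 would offer slight stabilisation. The forecaster judged that the aroyl and alkynyl groups would sit on carbons with little spin, and that they could only help the attack slightly by inductive withdrawal. The forecaster concluded that the barrier should lie somewhat below that of plain benzene, because the best radical-stabilising groups would be out of conjugation with the spin. The forecaster expected an early transition state with a long forming bond at C8.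

The zero is the isolated molecules, with gas-phase electronic energy. The source of both energies and geometries is OrbMol v2 (a neural network potential).

Around C8 the ring shows C8-C3 of length 1.39 Å at the start of the path and a C9-C8 distance of 1.39 Å at the path's reactant end. Next comes a C8-C3 distance of 1.41 Å at the saddle point, with C9-C8 at 1.42 Å at the saddle. The ring then shows C8-C3 measuring 1.50 Å at the path's end and a C9-C8 distance of 1.50 Å at the path's product end.

Now the energies. Overall the step has a reaction energy that comes to -15.0 kcal/mol between the isolated, relaxed molecules of the two sides. How high is the climb? The calculation arrives at a barrier that comes to 9.2 kcal/mol. The blind forecast of 7.5 kcal/mol for the barrier ended up 1.7 kcal/mol too low. The path began from a single initial conformer.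

That leaves the new bond itself. It comes out with C8-C1 of length 1.55 Å at the path's product end. Beside it stands a C8-C1 distance of 2.16 Å in the transition state. On that distance, the guess of 2.30 Å for C8-C1 turned out 0.14 Å too long. The potential imitates ωB97M-V with def2-TZVPD. To agree with DFT on steps of this kind, the energy of the separated reactants was raised by four tenths of a kcal/mol.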